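The question is what the barrier of the step `C[C:4](C)=[CH2:5].CN/[C:8]([OH:6])=[CH:7]/C>>CN[C:8](=[O:6])[CH:7](C)[C:4](C)(C)[CH3:5]` comes to at each of three levels of theory.

In the first molecule, C4 carries two methyl groups and is double-bonded to C5, a methylene end. In the second, C8 carries the hydroxy group O6-H6 and a methylamino group and is double-bonded to C7, which carries one methyl group and one hydrogen. The labels show what has to change. O6-H6 breaks, C5-H6 forms, and C4-C7 forms. C8-O6 rises to a double bond. C7-C8 drops to a single bond, and C4-C5 drops to a single bond. C5 ends as a third methyl group on C4.

At the saddle point, the reacting atoms H6, O6, C8, C7, C4 and C5 form a ring of six atoms. This saddle point and the minima on both sides were optimised at B3LYP-D3(BJ)/def2-SVP, and each other level is a single point on those geometries.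

Two things are open. What does going from the geometry's own level to each of the other levels do to the barrier? And how high is the barrier at each level?

The level is B3LYP-D3(BJ)/def2-SVP in the gas phase and the energies are given in electronic energy, unless something else is named; a barrier is counted from the separated molecules.

The other levels come in the order of their names, beginning with the one that keeps the basis set of the geometry's own level. The calculation finds that in electronic energy in the gas phase, the change from B3LYP-D3(BJ)/def2-SVP to B3LYP/def2-SVP//B3LYP-D3(BJ)/def2-SVP raises the barrier, counted from the separated molecules, by 9.4 kcal/mol. Then, for the level with the other basis set, the computed shift is this: in electronic energy in the gas phase, the change from B3LYP-D3(BJ)/def2-SVP to ωB97M-V/def2-TZVP//B3LYP-D3(BJ)/def2-SVP raises the barrier, counted from the separated molecules, by 9.1 kcal/mol.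

The barriers themselves remain, beginning with the geometry's own level. As computed, the barrier in electronic energy above the separated molecules in the gas phase, always with the saddle point and the minima on both sides as optimised at B3LYP-D3(BJ)/def2-SVP, comes to 12.1 kcal/mol at B3LYP-D3(BJ)/def2-SVP, 21.5 kcal/mol at B3LYP/def2-SVP and 21.2 kcal/mol at ωB97M-V/def2-TZVP.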